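`C=CC[N:1]=[N+:6]=[N-:4].FC(F)(F)C[C:9]#[CH:5]>>C=CC[n:1]1[n:6][n:4][cH:5][c:9]1CC(F)(F)F`

`C=CC[N:1]=[N+:6]=[N-:4].FC(F)(F)OC[C:9]#[CH:5]>>C=CC[n:1]1[n:6][n:4][cH:5][c:9]1COC(F)(F)F`

The two reactions shown share their class: either one, taken from left to right as drawn, is a 1,3-dipolar cycloaddition of an azide to an alkyne.

The trifluoromethyl member and the trifluoromethoxy member share one azide on the left-hand side: N1 carries an allyl chain, N6 is the middle nitrogen and N4 the terminal one. Beside the azide, each left-hand side has a terminal alkyne, in which C5 carries a hydrogen and C9 carries a methylene. Each right-hand side is one molecule, built on a five-membered ring that runs N1, N6, N4, C5, C9 and back to N1. Two bonds form, N1-C9 and N4-C5, and they close that ring. No bond breaks as drawn: C9-C5, a triple bond on the left-hand side, is a ring bond on the right-hand side. The one group that is changed stands on the methylene attached to C9. In the trifluoromethyl member it is a trifluoromethyl group; in the trifluoromethoxy member it is a trifluoromethoxy group, attached through its oxygen atom. On the left-hand side the methylene stands between this group and the alkyne carbon C9, so the group sits one atom removed from an atom whose bonds change. On the right-hand side the same methylene links the group to the ring at C9, the ring carbon bonded to N1, and the group again sits one atom removed from C9.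

Two reaction energies within 1.0 kcal/mol of each other are too close to call; otherwise the more negative one is named as the lower; one definition serves both members: right-hand side less left-hand side, taken between the separate, relaxed molecules of the two sides; in the solvent model no structure is relaxed again: reactants and products stand as optimised in the gas phase; the reaction energies compared are electronic ones, from the single level B3LYP-D3(BJ)/def2-SVP.

Taken in the gas phase, the reaction energy is -77.6 kcal/mol in the trifluoromethyl member's case and -79.4 kcal/mol in the trifluoromethoxy member's; the difference comes to 1.8 kcal/mol, and the lower value belongs to the trifluoromethoxy member.

In a conductor-like polarizable continuum model of toluene, -78.2 kcal/mol is computed as the reaction energy of the trifluoromethyl member, -79.7 kcal/mol as that of the trifluoromethoxy member: the trifluoromethoxy member is lower in reaction energy by 1.5 kcal/mol.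

The difference, the trifluoromethoxy member's reaction energy less the trifluoromethyl member's, is what a formal exchange would cost or give: the trifluoromethoxy member's reaction forwards together with the trifluoromethyl member's backwards.

The trifluoromethyl member's reaction energy shifts by -0.6 kcal/mol between the gas phase and the conductor-like model of toluene; the trifluoromethoxy member's shifts by -0.3 kcal/mol; the difference between the two changes by 0.3 kcal/mol, from -1.8 kcal/mol to -1.5 kcal/mol.

The count for this class covers 420 pairs built from 327 reactions: a reaction energy shifts by 0.6 kcal/mol in the median, a difference by 0.2 kcal/mol (sizes only); eight in ten differences change by 0.6 kcal/mol at most; for the 264 pairs that can be ranked in the gas phase, the ranking in the conductor-like model of toluene is the same in 237, reversed in none and too close to call in 27; this pair was itself counted.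

In the case of one more pair from this class, take the difference in the conductor-like model of toluene to be its value in the gas phase: within 0.6 kcal/mol of that value eight times out of ten; the ranking is kept in 237 of 264 ranked pairs; single reaction energies are shifted at least twice as much, 0.6 kcal/mol against 0.2 kcal/mol in the median; what is measured is the change of medium, not the error of the continuum model.

For this pair the rule is off by 0.3 kcal/mol, a miss within the 0.6 kcal/mol that covers eight pairs in ten; in the gas phase as in the conductor-like model of toluene, the lower reaction energy belongs to the trifluoromethoxy member.

How often such an estimate holds was counted on some computed cases of the class; for further cases it may hold less often.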